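Question: what does "the barrier" mean for the addition of `[O-:3][N+:8]#[C:1]c1ccccc1F` to `[CH2:9]=[C:2](C)C`, and which numbers can stand for it?

Begin with the structures as drawn. C1 of the first molecule carries the fluorophenyl ring, with the fluorine next to the point of attachment, and is joined through N8 to the negatively charged O3. In the alkene, C2 bears two methyl groups and C9 is a plain methylene end. In the product `C[C:2]1(C)[CH2:9][C:1](c2ccccc2F)=[N:8][O:3]1` a ring of five atoms is drawn. C1-C9 forms and O3-C2 forms, both in the same step.

The forecaster reasoned that the two methyl groups would make the alkene a willing partner for the carbon end of the dipole. It reasoned that the same methyl groups should add some cost where the oxygen arrives. The release of energy was expected to be large, since two pi bonds would be traded for two sigma bonds in a ring thought to be nearly relaxed.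

A word on convention comes before any value: energies are given in electronic energy at ωB97M-V/def2-TZVP//B3LYP-D3(BJ)/def2-SVP in the gas phase, unless something else is named, and a barrier is counted from the separated molecules. For the height of the saddle point, the calculation gives a barrier in electronic energy above the separated molecules at ωB97M-V/def2-TZVP//B3LYP-D3(BJ)/def2-SVP in the gas phase that comes to 13.3 kcal/mol. The blind forecast of 12.0 kcal/mol for the barrier in electronic energy above the separated molecules at ωB97M-V/def2-TZVP//B3LYP-D3(BJ)/def2-SVP in the gas phase came out 1.3 kcal/mol too low, which counts as a hit. On the energy of the whole step, the blind forecast of -46.0 kcal/mol for the reaction energy in electronic energy between the separate, relaxed molecules of the two sides at ωB97M-V/def2-TZVP//B3LYP-D3(BJ)/def2-SVP in the gas phase came out 6.7 kcal/mol too high.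

Now the kind of energy. Zero-point energy is the vibrational energy that a molecule keeps even in its lowest vibrational state. Adding it yields a barrier in electronic energy with zero-point energy above the separated molecules at ωB97M-V/def2-TZVP//B3LYP-D3(BJ)/def2-SVP in the gas phase that comes to 14.0 kcal/mol. The enthalpy version is a barrier in enthalpy above the separated molecules at ωB97M-V/def2-TZVP//B3LYP-D3(BJ)/def2-SVP in the gas phase that comes to 13.6 kcal/mol. Next comes a barrier in free energy (harmonic, 1 atm) above the separated molecules at ωB97M-V/def2-TZVP//B3LYP-D3(BJ)/def2-SVP in the gas phase that comes to 25.7 kcal/mol. With the other treatment of the low modes one obtains a barrier in free energy (low modes after Grimme, 1 atm) above the separated molecules at ωB97M-V/def2-TZVP//B3LYP-D3(BJ)/def2-SVP in the gas phase that comes to 26.5 kcal/mol. A change of standard state leaves a barrier in free energy (harmonic, 1 M) above the separated molecules at ωB97M-V/def2-TZVP//B3LYP-D3(BJ)/def2-SVP in the gas phase that comes to 23.8 kcal/mol, and both changes at once leave a barrier in free energy (low modes after Grimme, 1 M) above the separated molecules at ωB97M-V/def2-TZVP//B3LYP-D3(BJ)/def2-SVP in the gas phase that comes to 24.6 kcal/mol.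

Then the level of theory: on the geometries optimised at B3LYP-D3(BJ)/def2-SVP, the saddle point's and those of the minima on both sides, the barrier in electronic energy above the separated molecules in the gas phase comes to 8.6 kcal/mol at B3LYP-D3(BJ)/def2-SVP, 14.2 kcal/mol at B3LYP/6-31G(d), 13.7 kcal/mol at ωB97X-D/6-311+G(d,p) and 13.3 kcal/mol at ωB97M-V/def2-TZVP. Against the level of the geometry itself, in electronic energy in the gas phase, the change from B3LYP-D3(BJ)/def2-SVP to B3LYP/6-31G(d)//B3LYP-D3(BJ)/def2-SVP raises the barrier, counted from the separated molecules, by 5.6 kcal/mol. Likewise, in electronic energy in the gas phase, the change from B3LYP-D3(BJ)/def2-SVP to ωB97X-D/6-311+G(d,p)//B3LYP-D3(BJ)/def2-SVP raises the barrier, counted from the separated molecules, by 5.1 kcal/mol.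

The medium is the remaining variable. Going from the gas phase to a conductor-like polarizable continuum model of toluene at B3LYP-D3(BJ)/def2-SVP, in electronic energy, moves the barrier, counted from the separated molecules, by 0.7 kcal/mol, which counts as about the same. Going from the gas phase to the SMD (solvation model based on density) continuum model of toluene at B3LYP-D3(BJ)/def2-SVP, in electronic energy, raises the barrier, counted from the separated molecules, by 1.2 kcal/mol. Going from the gas phase to a conductor-like polarizable continuum model of acetonitrile at B3LYP-D3(BJ)/def2-SVP, in electronic energy, raises the barrier, counted from the separated molecules, by 1.2 kcal/mol.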